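Which bonds have to be made and broken, label by label, in `[Cl:7][C:2][Cl:3].C[SiH:1](C)C>>C[Si:1](C)(C)[C@H:2]([Cl:7])[Cl:3]`?

The step drawn here, read from left to right, is an insertion of a singlet carbene into the Si-H bond of a hydrosilane. Let us take the molecules one at a time. On the left stands `[Cl:7][C:2][Cl:3]`, a carbene: its carbon C2 has two neighbours, the chlorine atoms Cl7 and Cl3, and carries no hydrogen. Beside it stands `C[SiH:1](C)C`, trimethylsilane, whose silicon Si1 bears three methyl groups and the hydrogen H1. The right side has one molecule, `C[Si:1](C)(C)[C@H:2]([Cl:7])[Cl:3]`, in which a dichloromethyl group is attached to a trimethylsilyl group. Two bonds form: C2-Si1 is a new bond, and C2-H1 is a new bond. One bond breaks: Si1-H1 is lost. H1 passes from Si1 to C2, and Si1 has C2 in the place of H1. On the product side, C2 has four neighbours: Si1, the former H1, Cl7 and Cl3.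

The comparison is of electronic energies in the gas phase; one set of geometries, optimised at B3LYP-D3(BJ)/def2-SVP, serves both levels; each reaction energy is taken between the separate, relaxed molecules of the two sides. At M06-2X/def2-TZVP this step's reaction energy is -85.1 kcal/mol; at ωB97M-V/def2-TZVP it is -83.0 kcal/mol; the shift is +2.1 kcal/mol. Among the 39 steps counted for this class, the shift has its median at +1.9 kcal/mol; +1.4 kcal/mol to +2.4 kcal/mol holds eight of ten; this step is among those counted and lies inside that span. Given a further step of the class, add 1.9 kcal/mol to its reaction energy at M06-2X/def2-TZVP to estimate the one at ωB97M-V/def2-TZVP, allowing 0.5 kcal/mol, that span's farthest reach from its median; what the margin covers is the shift's spread among the counted steps, not the error of either level. Applied to this step, the rule turns -85.1 kcal/mol into -83.2 kcal/mol (plus 1.9 kcal/mol); the calculation at ωB97M-V/def2-TZVP has -83.0 kcal/mol; the difference, 0.2 kcal/mol, is inside the margin.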